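Take the drawings first, and look at what sits on the reacting atoms. The hydrogen member runs `[CH2:8]=[CH:9][CH:7]=[CH2:1].c1cc(C[CH:2]=[O:6])ccn1>>c1cc(C[C@@H:2]2[CH2:8][CH:9]=[CH:7][CH2:1][O:6]2)ccn1`, and the methoxy member runs `CO/[CH:8]=[CH:9]/[CH:7]=[CH2:1].c1cc(C[CH:2]=[O:6])ccn1>>CO[C@H:8]1[CH:9]=[CH:7][CH2:1][O:6][C@@H:2]1Cc1ccncc1`. Both share the aldehyde `[O:6]=[CH:2]Cc1ccncc1`: its carbonyl carbon C2 carries one hydrogen and a methylene group leading to a pyridine ring, and its oxygen O6 carries no further group. The other partner is a diene, with C1 as a plain methylene end in both members. What differs? Only the group on C8: the diene `[CH2:8]=[CH:9][CH:7]=[CH2:1]` has a hydrogen there, and the diene `[CH2:1]=[CH:7]/[CH:9]=[CH:8]/OC` has a methoxy group. Where does that put the change? Directly on a reacting atom. Two bonds form, C8-C2 and C1-O6, and a six-membered ring with one oxygen closes. C9-C7 gains double-bond character, while C8-C9, C1-C7 and C2-O6 drop to single bonds.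

What would you make of that from the structures alone? The forecaster reasoned that a methoxy group at the diene end would raise the diene's filled orbital. It argued that the diene would then be more nucleophilic toward the carbonyl carbon C2. The forecaster thought that the methoxy lone pair would stabilize positive charge developing on C8 at the transition state. It concluded that the methoxy member would have the lower barrier, and it guessed a definite size for the gap.

Now for the energies: unless something else is named, an energy here is an electronic energy at ωB97M-V/def2-TZVP on geometries from B3LYP-D3(BJ)/def2-SVP in the gas phase and a barrier is counted from the separated molecules. The blind forecast that the methoxy member would have the lower barrier does not hold: the barrier in electronic energy above the separated molecules at ωB97M-V/def2-TZVP//B3LYP-D3(BJ)/def2-SVP in the gas phase for the methoxy member, 27.3 kcal/mol, is higher than that for the hydrogen member, 24.4 kcal/mol. On the size of the gap, the blind forecast of 5.0 kcal/mol for the gap by which the methoxy member would lie below the other, both barriers taken in electronic energy above the separated molecules at ωB97M-V/def2-TZVP//B3LYP-D3(BJ)/def2-SVP in the gas phase, came out 7.9 kcal/mol too large. In the calculation, the barrier in electronic energy above the separated molecules at ωB97M-V/def2-TZVP//B3LYP-D3(BJ)/def2-SVP in the gas phase of the methoxy member lies 2.9 kcal/mol above that of the hydrogen member.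

Now go to the transition states. By bond order is meant the Wiberg bond order in the IAO basis, at B3LYP-D3(BJ)/def2-SVP. Which bond do you look at? Begin with C8-C2, on the carbon that holds the changed group: the two members are about the same in the mean share of their change in bond order that the two forming bonds have made and the share of its change in bond order that C8-C2 has made, all at the transition state. Now cross to C1-O6, the bond at the other end of the diene. The share of its change in bond order that C1-O6 has made at the transition state of the hydrogen member, 36%, is smaller than that at the transition state of the methoxy member, 43%. How evenly do the two forming bonds move? The synchronicity at the transition state of the methoxy member, 0.95, is larger than that at the transition state of the hydrogen member, 0.86. Where on the path do the two saddle points stand? The transition state is central in both members. And where does the step end? The reaction energy in electronic energy between the separate, relaxed molecules of the two sides at ωB97M-V/def2-TZVP//B3LYP-D3(BJ)/def2-SVP in the gas phase for the methoxy member, -24.9 kcal/mol, is higher than that for the hydrogen member, -29.0 kcal/mol. One more pair of barriers closes the case: the barrier in electronic energy above the separated molecules at B3LYP-D3(BJ)/def2-SVP in the gas phase for the hydrogen member, 18.5 kcal/mol, is lower than that for the methoxy member, 21.0 kcal/mol.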